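The drawn reaction, `COC(=O)[C:6]1=[CH:10][CH:11]=[C:13](C)[CH2:8][CH2:9]1.[CH2:3]=[CH2:5]>>COC(=O)[c:6]1[cH:10][cH:11][c:13](C)[cH:8][cH:9]1.[CH3:3][CH3:5]`, has its hydrogen-bearing ring atoms C8 and C9 side by side: C9 stands next to C6, which carries the methyl ester group, and C8 stands next to C13, which carries a methyl group. As drawn, from left to right, this step is a transfer of two hydrogens from a dihydroarene to an alkene, drawn as one step. The dihydroarene is a six-membered carbon ring with two conjugated double bonds, C6-C10 and C11-C13, joined by C10-C11. C8 and C9 are its two methylene carbons, and H8 on C8 and H9 on C9 are the hydrogens that react. The alkene is ethene, whose carbons C3 and C5 are unsubstituted methylene ends. The H8-C8 bond breaks and the H8-C3 bond forms; the C9-H9 bond breaks and the H9-C5 bond forms. C3-C5 drops to a single bond. In the ring, C8-C9, C8-C13, C9-C6 and C10-C11 gain double-bond character. What is new in the products is a benzene ring, where C8 and C9 each bear one hydrogen, and ethane, where C3 and C5 each bear three. Both barriers count from the separated molecules, at B3LYP-D3(BJ)/def2-SVP in the gas phase, with geometries and harmonic frequencies of that level; in this class two molecules meet at the saddle point. The zero-point energy is the vibrational energy left at absolute zero; the saddle point's share less the starting point's is added to the electronic barrier. A barrier of 20.3 kcal/mol with zero-point energy stands beside this step's electronic barrier of 22.7 kcal/mol: the correction is -2.4 kcal/mol. Counted over 50 of the class's steps, the correction has a median of -3.1 kcal/mol; the middle four fifths reach from -3.6 kcal/mol to -2.4 kcal/mol; the step told here lies at the upper end of that range. To estimate a further step of this class, take 3.1 kcal/mol off its electronic barrier and expect to be within 0.7 kcal/mol, as for at least four in five counted steps. 22.7 kcal/mol less 3.1 kcal/mol leaves 19.6 kcal/mol; computed: 20.3 kcal/mol; the gap, 0.7 kcal/mol, lies inside the margin. This step's electronic barrier is better taken from ωB97M-V/def2-TZVP, which on the same geometries gives 33.5 kcal/mol.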